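The question is how high the barrier of the step `[CH:2]#[N+:3][NH-:1].Fc1ccc(C[C:5]#[CH:6])cc1>>Fc1ccc(C[c:5]2[cH:2][n:3][nH:1][cH:6]2)cc1` is, and how that number changes with the level of theory.

In `[CH:2]#[N+:3][NH-:1]` the carbon C2 bears one hydrogen and a triple bond to N3, which carries the positive formal charge, while N1 bears one hydrogen and the negative formal charge. In `Fc1ccc(C[C:5]#[CH:6])cc1` the terminal carbon C6 bears one hydrogen, and C5 bears a methylene group leading to a fluorophenyl ring. Two bonds form, C2-C5 and N1-C6, and they close the five-membered ring of `Fc1ccc(C[c:5]2[cH:2][n:3][nH:1][cH:6]2)cc1`. The step drawn here, read from left to right, is a 1,3-dipolar cycloaddition of a nitrile imine to an alkyne.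

From these structures, the forecaster reasoned that the small dipole should suit a simple alkyne well in its frontier orbitals. It expected the orientation joining C2 to the substituted C5 to be the electronically less favoured one and so to add to what a bare alkyne would show. The methylene group should insulate the fluorophenyl ring from the reacting atoms. On the energy of the whole step, the forecaster judged the dipole to be a high-energy species with poorly stabilized charge separation. It expected aromatic stabilization in the new ring to add to the gain from turning pi bonds into sigma bonds.

Now the energies. What follows is electronic energy at ωB97M-V/def2-TZVP on geometries from B3LYP-D3(BJ)/def2-SVP in the gas phase, with each barrier counted from the separated molecules, wherever nothing else is named. For the saddle point, the calculation gives a barrier of 8.7 kcal/mol at ωB97M-V/def2-TZVP//B3LYP-D3(BJ)/def2-SVP in the gas phase, in electronic energy, above the separated molecules. The blind forecast of 10.0 kcal/mol for the barrier in electronic energy above the separated molecules at ωB97M-V/def2-TZVP//B3LYP-D3(BJ)/def2-SVP in the gas phase lies 1.3 kcal/mol over the calculated value and counts as a hit.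

The same structures can be taken through other levels of theory. The barrier in electronic energy above the separated molecules in the gas phase, always with the saddle point and the minima on both sides as optimised at B3LYP-D3(BJ)/def2-SVP, comes to 5.8 kcal/mol at B3LYP-D3(BJ)/def2-SVP, 4.3 kcal/mol at B3LYP-D3(BJ)/6-31G(d), 7.9 kcal/mol at M06-2X/6-311+G(d,p), 8.7 kcal/mol at ωB97X-D/6-311+G(d,p) and 8.7 kcal/mol at ωB97M-V/def2-TZVP. The first comparison keeps the functional and changes the basis set: with B3LYP-D3(BJ)/def2-SVP as the reference, B3LYP-D3(BJ)/6-31G(d)//B3LYP-D3(BJ)/def2-SVP gives a barrier, counted from the separated molecules, that is 1.5 kcal/mol lower, in electronic energy in the gas phase. A second functional comes next: with B3LYP-D3(BJ)/def2-SVP as the reference, M06-2X/6-311+G(d,p)//B3LYP-D3(BJ)/def2-SVP gives a barrier, counted from the separated molecules, that is 2.1 kcal/mol higher, in electronic energy in the gas phase. The third comparison brings in one more: with B3LYP-D3(BJ)/def2-SVP as the reference, ωB97X-D/6-311+G(d,p)//B3LYP-D3(BJ)/def2-SVP gives a barrier, counted from the separated molecules, that is 2.9 kcal/mol higher, in electronic energy in the gas phase.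

Last comes the product. The path ends with a reaction energy of -105.3 kcal/mol at ωB97M-V/def2-TZVP//B3LYP-D3(BJ)/def2-SVP in the gas phase, in electronic energy, between the minima at the two ends of the path. The geometry's own level has a reaction energy of -103.1 kcal/mol at B3LYP-D3(BJ)/def2-SVP in the gas phase, in electronic energy, between the minima at the two ends of the path. The separated molecules show a reaction energy of -110.0 kcal/mol at ωB97M-V/def2-TZVP//B3LYP-D3(BJ)/def2-SVP in the gas phase, in electronic energy, between the separate, relaxed molecules of the two sides. The blind forecast of -78.0 kcal/mol for the reaction energy in electronic energy between the separate, relaxed molecules of the two sides at ωB97M-V/def2-TZVP//B3LYP-D3(BJ)/def2-SVP in the gas phase lies 32.0 kcal/mol over the calculated value.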